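`C[C:9](=[C:5]=O)[CH:6](N)O`

Let me walk through this one slowly. The ring in which the bonds change has four members at the saddle point, and they are C9, C5, C6 and H6. I start from `C[C:9](=[C:5]=O)[CH:6](N)O`. C9 carries a methyl group. It is double-bonded to C5, and C5 is double-bonded to oxygen. C9 is also joined to C6. C6 carries an amino group, a hydroxyl group and H6.

Now the other end, `C[CH:9]1[C:5](=O)[C:6]1(N)O`. The former H6 stands on C9 there. C5 is a carbonyl carbon joined to both C9 and C6. Three carbons make a ring in this molecule.

I go through the changes one at a time. C6-H6 breaks. C9-H6 forms. C6-C5 forms, and that closes the carbon ring. C9-C5 drops to a single bond. The whole step is `C[C:9](=[C:5]=O)[CH:6](N)O>>C[CH:9]1[C:5](=O)[C:6]1(N)O`.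

The saddle point and the minima on both sides of it were optimised at B3LYP-D3(BJ)/def2-SVP. Every other level is a single point on those geometries.

What do I want to know? How high is the climb? What does the dispersion term do to it? What does each of the other levels do to it?

Before any energy I fix the convention: unless something else is named, an energy here is an electronic energy at B3LYP-D3(BJ)/def2-SVP in the gas phase, and a barrier is counted from the minimum at the reactant end of the path.

I begin with the dispersion term, which is all that separates the first two levels by name. Here, at B3LYP-D3(BJ)/def2-SVP, in electronic energy, the D3(BJ) dispersion term moves the barrier, counted from the minimum at the reactant end of the path, by 0.0 kcal/mol, which counts as about the same.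

Next I take the first of the two levels with the other basis set. In the calculation, set against B3LYP-D3(BJ)/def2-SVP, M06-2X/def2-TZVP//B3LYP-D3(BJ)/def2-SVP raises the barrier, counted from the minimum at the reactant end of the path, by 2.9 kcal/mol, both in electronic energy in the gas phase.

Then the remaining level. For this one, set against B3LYP-D3(BJ)/def2-SVP, ωB97M-V/def2-TZVP//B3LYP-D3(BJ)/def2-SVP moves the barrier, counted from the minimum at the reactant end of the path, by 0.1 kcal/mol, which counts as about the same, both in electronic energy in the gas phase.

Those are the shifts. Now the barriers themselves, in the same order. To collect them, on the geometries optimised at B3LYP-D3(BJ)/def2-SVP, the saddle point's and those of the minima on both sides, the barrier in electronic energy above the minimum at the reactant end of the path in the gas phase comes to 77.1 kcal/mol at B3LYP-D3(BJ)/def2-SVP, 77.1 kcal/mol at B3LYP/def2-SVP, 80.0 kcal/mol at M06-2X/def2-TZVP and 77.0 kcal/mol at ωB97M-V/def2-TZVP.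

The reaction energies get a paragraph of their own. How do the two minima stand to each other? With the geometry's own level, the calculation finds a 22.3 kcal/mol reaction energy in electronic energy between the minima at the two ends of the path at B3LYP-D3(BJ)/def2-SVP in the gas phase. Leaving the dispersion term out, I get a 22.2 kcal/mol reaction energy in electronic energy between the minima at the two ends of the path at B3LYP/def2-SVP//B3LYP-D3(BJ)/def2-SVP in the gas phase. The third level in my order yields a 23.1 kcal/mol reaction energy in electronic energy between the minima at the two ends of the path at M06-2X/def2-TZVP//B3LYP-D3(BJ)/def2-SVP in the gas phase. The fourth returns a 22.6 kcal/mol reaction energy in electronic energy between the minima at the two ends of the path at ωB97M-V/def2-TZVP//B3LYP-D3(BJ)/def2-SVP in the gas phase.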